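`C[CH2:4]C.N[N:9](N)[CH:5]=O`

Student: If I swap the hydrogen on N9 for a second amino group, what does that do to the barrier of this exchange with propane?

Tutor: Read the drawings before anything else. The amino member is `C[CH2:4]C.N[N:9](N)[CH:5]=O>>C[CH:4](C)[CH:5]=O.N[NH:9]N`, and the hydrogen member is `C[CH2:4]C.N[NH:9][CH:5]=O>>C[CH:4](C)[CH:5]=O.N[NH2:9]`. The propane partner `C[CH2:4]C` is common to both drawings. Its middle carbon C4 bears two methyl groups and the hydrogen H4. The other partner is `N[N:9](N)[CH:5]=O` in one case and `N[NH:9][CH:5]=O` in the other. In each, N9 is bonded to the formyl carbon C5, which bears an oxygen and a hydrogen. Between reactants and products, C4-H4 breaks and N9-C5 breaks, while C4-C5 forms and H4-N9 forms. The four reacting atoms make a ring of four atoms at the saddle point. The varied group sits directly on N9, an atom that gives up one bond and takes up another. In the amino member N9 bears two amino groups. In the hydrogen member it bears one amino group and one hydrogen.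

What would one anticipate from the drawings alone? The forecaster reasoned that neighbouring nitrogen lone pairs repel one another. It reasoned that an extra amino group would push the lone pair of N9 out of conjugation with the carbonyl group, so that N9-C5 should be easier to stretch. The forecaster pictured that nitrogen as more pyramidal, and it thought this shape would help N9 to take up H4. Relief of lone-pair repulsion on the product side was expected to be felt partly at the transition state. The forecaster judged that the propane side would add nothing to the difference. It therefore expected the amino member to have the lower barrier, by a clear gap.

For the energies, the level is B3LYP-D3/TZVP in the gas phase and the energies are given in electronic energy, unless something else is named; a barrier is counted from the separate reactants, each as the data set optimised it on its own. The energies are the RGD1 data set's own, at B3LYP-D3/TZVP; the set assigned each saddle point to its reaction with a trained classifier and reports no path followed from any of them at a DFT level; bond orders and charges are ours, at B3LYP-D3(BJ)/def2-SVP on the data set's geometries. On which member comes out where: the blind forecast that the amino member would have the lower barrier holds: the barrier in electronic energy at B3LYP-D3/TZVP in the gas phase (above the separate reactants, each as the data set optimised it on its own) for the hydrogen member, 78.2 kcal/mol, is higher than that for the amino member, 69.4 kcal/mol. As for the size of the gap, the blind forecast of 3.0 kcal/mol for the gap by which the amino member would lie below the other, both barriers taken in electronic energy at B3LYP-D3/TZVP in the gas phase (above the separate reactants, each as the data set optimised it on its own), came out 5.8 kcal/mol too small. Set side by side, the barrier in electronic energy at B3LYP-D3/TZVP in the gas phase (above the separate reactants, each as the data set optimised it on its own) of the amino member lies 8.8 kcal/mol below that of the hydrogen member.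

Now the two saddle points. A word on the quantities used: charges are IAO charges and bond orders are Wiberg bond orders in the IAO basis, at B3LYP-D3(BJ)/def2-SVP on the data set's geometries. The change sits on N9, and the bond to ask about next is N9-C5. In the amino member, C4-H4 is further along than N9-C5 at the transition state of the amino member, and N9-C5 and C4-C5 are about equally far along at the transition state of the amino member. For the other member, at the transition state of the hydrogen member, C4-H4 is further along than N9-C5, and at the transition state of the hydrogen member, N9-C5 and C4-C5 are about equally far along. There is also a word on H4-N9: at the transition state of the hydrogen member, N9-C5 is less advanced than H4-N9. As to position, the transition state is central in both members. Across the pair, the two members are about the same in the share of its change in bond order that C4-C5 has made, the share of its change in bond order that H4-N9 has made, the share of its change in bond order that C4-H4 has made, the share of its change in bond order that N9-C5 has made, the charge on C4, the charge on H4 and the charge on C5, all at the transition state. On the nitrogen that bears the varied group, the charge on N9 at the transition state of the amino member, -0.05 e, is more positive than that at the transition state of the hydrogen member, -0.25 e. Finally the product side: the reaction energy in electronic energy at B3LYP-D3/TZVP in the gas phase (between the molecules of the two sides, each as the data set optimised it on its own) for the amino member, 11.0 kcal/mol, is lower than that for the hydrogen member, 18.3 kcal/mol.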